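`[H]/[N:1]=[C:5]([C:7](C)=N)\[C:9](C)=[CH:6]/[NH2:8]`

The forecaster thought at once of a migrating group. It pictured C7, with its methyl group and its imino nitrogen, passing from one end of a three-carbon unit to the other. The structures say this much to anyone. The reactant is `[H]/[N:1]=[C:5]([C:7](C)=N)\[C:9](C)=[CH:6]/[NH2:8]` and the product is `[H]/N=[C:7](\C)[CH:6]([C:9](C)=[C:5]=[NH:1])[NH2:8]`. C5-C7 breaks and C7-C6 forms. C9 lies between C5 and C6, so the reacting atoms C5, C9, C6 and C7 close a ring of four atoms at the transition state. In the product C6 carries the amino nitrogen N8, a hydrogen, C9 and the newly arrived C7, while C5 stands between N1 and C9 with a double bond drawn to each.

What would have to be known to put numbers on this? The forecaster mistook C6 for the nucleophilic end, though the nucleophilic carbon of this enamine is C9, and reasoned that C7 should act as the electrophilic migrating centre. It pictured C7 bridged between C5 and C6, and it expected both partial bonds to be stretched. The forecaster judged that a bridged shift of this kind should be costly, and that the conjugation along the chain would ease the cost without removing it. The forecaster thought the product should lie above the reactant in energy. From that it inferred that the transition state would come late, and it expected the forming bond to be somewhat the shorter of the two.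

The sceptic's opening question is geometric: where does C7 stand at the saddle point? The reference lengths come with the end points, namely C5-C7 at 1.52 Å at the reactant end of the path and C7-C6 at 1.53 Å at the product end of the path. For the new bond the optimised saddle point has C7-C6 at 2.13 Å at the transition state. On that distance, the forecast of 2.04 Å for C7-C6 is 0.09 Å shorter than the calculated value and counts as a hit. What of the bond that is being given up? The same structure has C5-C7 at 1.84 Å. The forecast of 2.12 Å for C5-C7 is 0.28 Å longer than the calculated value. The guess that the forming bond would be the shorter of the two does not hold.

Lengths alone do not tell how much bonding remains, and a second measure is needed. A word on definitions: the charges are IAO charges and the bond orders are of Wiberg's kind, in the IAO basis, at B3LYP-D3(BJ)/def2-SVP. By that measure the migrating carbon keeps a C5-C7 bond order of 0.52 at the transition state and has a C7-C6 bond order of 0.35. Along the carbon frame the calculation finds a C5-C9 bond order of 1.58 and a C9-C6 bond order of 1.07. The two bonds to nitrogen also take part, with a C5-N1 bond order of 1.68 and an N8-C6 bond order of 1.33. Does C7 change its charge on the way? It carries a charge of 0.21 e on C7 at the reactant end of the path and a charge of 0.10 e on C7 at the transition state. How does the path run between the two minima? Here along the path the bonds change in one stage.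

How far along is the saddle point, then? Expressed as progress, C7-C6 has made 37% of its change in bond order at the transition state, and C5-C7 has made 48% of its change in bond order. Over both, on average the two forming and breaking bonds stand at 43% of their change in bond order. Concerning its place on the path, the blind forecast that the transition state would be late does not hold: the transition state is central.

Only the energies remain, and they need a convention: energies are given in electronic energy at M06-2X/def2-TZVP//B3LYP-D3(BJ)/def2-SVP in the gas phase, unless something else is named, and a barrier is counted from the minimum at the reactant end of the path. Between the end points the computation yields a reaction energy in electronic energy between the minima at the two ends of the path at M06-2X/def2-TZVP//B3LYP-D3(BJ)/def2-SVP in the gas phase that comes to 13.4 kcal/mol. What does the passage through the four-atom ring cost? The saddle point stands for an 86.7 kcal/mol barrier in electronic energy above the minimum at the reactant end of the path at M06-2X/def2-TZVP//B3LYP-D3(BJ)/def2-SVP in the gas phase. Against this height, the blind forecast of 40.0 kcal/mol for the barrier in electronic energy above the minimum at the reactant end of the path at M06-2X/def2-TZVP//B3LYP-D3(BJ)/def2-SVP in the gas phase lies 46.7 kcal/mol under the calculated value.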